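`[CH2:9]=[N+:6]=[N-:4].CO/[CH:3]=[CH:5]/C`

The ring of atoms in which the bonds change has five members at the saddle point: C9, N6 and N4 from one molecule, C3 and C5 from the other. The reaction as drawn is `[CH2:9]=[N+:6]=[N-:4].CO/[CH:3]=[CH:5]/C>>CO[C@@H:3]1[CH2:9][N:6]=[N:4][C@H:5]1C`. As drawn, from left to right, this step is a 1,3-dipolar cycloaddition of a diazo compound to an alkene.

What are the two molecules? The diazo compound `[CH2:9]=[N+:6]=[N-:4]` is a chain of three heavy atoms: the carbon C9 carries two hydrogens and is double-bonded to N6, and N6 is double-bonded to N4. N6 bears a formal positive charge and N4 a formal negative charge. The alkene `C/[CH:5]=[CH:3]/OC` has its double bond between C3 and C5.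

What sits on the reacting atoms? C3 carries a methoxy group, bonded through its oxygen, and one hydrogen. C5 carries a methyl group and one hydrogen. C9 carries its two hydrogens, and the two nitrogens carry no substituent at all. The two alkene carbons therefore differ as drawn: oxygen stands on C3, carbon on C5.

Which atoms meet? The methylene carbon of the diazo compound meets the alkene carbon with the methoxy group, and the terminal nitrogen meets the alkene carbon with the methyl group. Two bonds form, C9-C3 and N4-C5.

What becomes of the bonds already there? C9-N6 drops to a single bond. C3-C5 drops to a single bond. N6 and N4 are joined by a double bond in the drawn product as well, and the formal charges are gone from it.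

What comes out? The product `CO[C@@H:3]1[CH2:9][N:6]=[N:4][C@H:5]1C` is a neutral five-membered ring with its two nitrogens side by side, and the ring runs C3, C9, N6, N4, C5 and back to C3. The methoxy group stays on C3 and the methyl group on C5, and both of these carbons are drawn with a defined configuration. C9 now stands between C3 and N6 as a methylene group.

How far a bond has come means the share that it has made of its change in Wiberg bond order between the path's two ends; energies are electronic, at B3LYP-D3(BJ)/def2-SVP, in the gas phase, counted from the complex of the two partners. 23.5 kcal/mol is the barrier, -23.5 kcal/mol the reaction energy. The saddle point in numbers: C9-C3 2.20 Å (bond order 0.37) and N4-C5 2.28 Å (bond order 0.31).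

There the two forming bonds have come 35% of their way on the mean; in its class, 657 steps computed alike, the median is 34% and eight of ten lie between 27% and 39%: this step lies inside that span. Up to a reaction energy of -23.3 kcal/mol, their median, these steps make up the more downhill half, with saddle points at a median of 32%; the other half at 37%: in this class the bonds have come less far at the saddle points of the more downhill steps; this step is of the more downhill half. Three classes, computed alike and ordered by their median reaction energies, each with that median and, behind it, the median of how far the bonds have come at its saddle points: 222 steps of the kind a diimide reduction of an alkene: -71.4 kcal/mol, 21%; this step's own class, 657 steps: -23.3 kcal/mol, 34%; 508 steps of the kind a [1,5]-sigmatropic hydrogen shift: -3.4 kcal/mol, 49%. Eight of ten or more of the steps of this step's class keep within 7 points of its median; allow for as much on a next step of the class; less far the more downhill that next step is. For steps of this kind the more reliable ωB97M-V/def2-TZVP puts the reaction energy about 8 kcal/mol lower than B3LYP-D3(BJ)/def2-SVP does, which would make it about -32 kcal/mol for this step. At ωB97M-V/def2-TZVP the median reaction energy for this step's class would be about -31 kcal/mol in place of -23.3 kcal/mol.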